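Which bonds change in the step `C[N+:4](C)([CH2:5][CH3:3])[CH-:6]c1ccc(F)cc1>>[CH2:3]=[CH2:5].C[N:4](C)[CH2:6]c1ccc(F)cc1`, and which molecules stand on its two sides?

The step drawn here, read from left to right, is an alpha',beta elimination of a free ammonium ylide over five centres, the ylide carbon taking the beta hydrogen, giving an alkene and a tertiary amine.

The bond H3-C6 has to form, H3-C3 has to break and C5-N4 has to break. On the left stands one neutral molecule, an ammonium ylide with two formal charges: N4 carries the positive charge and C6 the negative one. N4 bears four carbon substituents: two methyl groups, an ethyl group attached through C5, and C6. Within that ethyl group, C5 is a methylene carbon and C3 is the methyl end, with H3 as one of its three hydrogens. C6 carries one hydrogen and a phenyl ring with a fluorine atom para to the point of attachment. On the right stand two neutral molecules with no formal charges. One is ethene, in which C3-C5 rises to a double bond and each of the two carbons carries two hydrogens. The other is the tertiary amine, in which N4 bears three carbon substituents: the two methyl groups and C6. C6 is a methylene carbon there, holding the former H3 and its original hydrogen, and it remains attached to the fluorinated ring.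

By reaction energy is meant the difference between the separate, relaxed molecules of the two sides; the two levels differ in how the energy is computed, not in the structures: the geometries are those of B3LYP-D3(BJ)/def2-SVP; the comparison is of electronic energies in the gas phase.

The reaction energy of this step is -28.5 kcal/mol at B3LYP-D3(BJ)/def2-SVP, -31.1 kcal/mol at B3LYP-D3(BJ)/def2-TZVP; the shift is -2.6 kcal/mol.

Over 35 counted steps of this class, shifts run from -3.3 kcal/mol to -1.0 kcal/mol in eight cases of ten, with a median of -2.2 kcal/mol; this step is among those counted and lies inside that span.

As to a further step of the class, the class's rule gives that step's reaction energy at B3LYP-D3(BJ)/def2-TZVP as the one at B3LYP-D3(BJ)/def2-SVP less 2.2 kcal/mol, allowing 1.2 kcal/mol (how far that span reaches from its median); what the margin covers is the shift's spread among the counted steps, not the error of either level; 1.2 kcal/mol of margin on a median of 2.2 kcal/mol is more than half: what carries to a further step is the direction of the shift more than its size.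

Worked on this step, -28.5 kcal/mol less 2.2 kcal/mol makes -30.7 kcal/mol, against -31.1 kcal/mol at B3LYP-D3(BJ)/def2-TZVP; the two values lie 0.4 kcal/mol apart, inside the margin; taken over unchanged, the value at B3LYP-D3(BJ)/def2-SVP would lie 2.6 kcal/mol from the one at B3LYP-D3(BJ)/def2-TZVP.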